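`C/[CH:7]=[CH:2]/[CH2:4][SiH2:8]c1cccc(F)c1`

Can a silicon atom leave C4 and land on C7 in a single hop, and what does that hop cost? Look at the drawing you have: `C/[CH:7]=[CH:2]/[CH2:4][SiH2:8]c1cccc(F)c1>>C[C@@H:7]([CH:2]=[CH2:4])[SiH2:8]c1cccc(F)c1`. The step drawn here, read from left to right, is a 1,3-silyl shift of an allylsilane.

Read the left side. Si8 carries two hydrogens and a fluorophenyl ring, with the fluorine meta to silicon, and it is bound to the methylene carbon C4. C4 is joined to C2, and C2 is double-bonded to C7, which bears a methyl group. On the right, Si8 sits on C7 and the double bond runs between C2 and C4. What has to change? Si8-C7 forms and Si8-C4 breaks. C4-C2 rises to a double bond, and C2-C7 drops to a single bond.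

So what does the transition state look like? The optimised structure has 2.33 Å for Si8-C7 and 2.34 Å for Si8-C4 at the transition state. Set that beside Si8-C4 at 1.90 Å at the reactant end of the path and Si8-C7 at 1.91 Å at the product end of the path. Do matching distances mean matching progress? To answer that, you need a convention: charges are IAO charges and bond orders are Wiberg bond orders in the IAO basis, at B3LYP-D3(BJ)/def2-SVP. The silicon bridge shows a bond order of 0.26 for Si8-C7 at the transition state and a bond order of 0.25 for Si8-C4. Si8-C7 has covered 28% of the way to its product bond order, while Si8-C4 has covered 74% of the way to its product bond order. At the transition state, Si8-C7 is less advanced than Si8-C4.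

And the three-carbon chain? Here you find a bond order of 1.28 for C4-C2 at the transition state and a bond order of 1.29 for C2-C7. Where does the structure lie between the two ends? The two forming and breaking bonds have made 51% of their change in bond order on average, and this is a central transition state. Is there a stop on the way? Along the path the bonds change in one stage.

Does charge move as silicon crosses? Compare Si8 with a charge of 0.78 e at the reactant end of the path with Si8 with a charge of 0.88 e at the transition state. At the receiving carbon, compare C7 with a charge of -0.13 e at the reactant end of the path with C7 with a charge of -0.26 e at the transition state.

Now for the cost. First the terms: the level is ωB97M-V/def2-TZVP//B3LYP-D3(BJ)/def2-SVP in the gas phase and the energies are given in electronic energy, unless something else is named; a barrier is counted from the reactant at its lowest located minimum. The climb comes out as a barrier of 49.2 kcal/mol in electronic energy above the reactant at its lowest located minimum at ωB97M-V/def2-TZVP//B3LYP-D3(BJ)/def2-SVP in the gas phase. And where does the step end? The calculation closes it with a 3.3 kcal/mol reaction energy in electronic energy between the separate, relaxed molecules of the two sides at ωB97M-V/def2-TZVP//B3LYP-D3(BJ)/def2-SVP in the gas phase.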